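Take this step and read the groups on its reacting atoms straight off the drawing: `[H]/[N:1]=[C:7]1/[C:9](N)=[C:3](O)C[N:5]1C>>C[N:5]1C[C:3]1(O)[C:9](N)=[C:7]=[NH:1]`. Steps of two public data sets, computed anew, with the same pattern of forming, breaking and order-changing bonds between the same elements make up its class.

What do you have on the left? You have a five-membered ring built from N5, C7, C9, C3 and one methylene carbon. N5 carries a methyl group and is bonded to that methylene carbon and to C7. C7 carries no hydrogen; outside the ring it is doubly bonded to N1, and N1 bears one hydrogen, an imine group. C9 carries an amino group, C3 carries a hydroxyl group, and these two carbons are joined by the ring's carbon-carbon double bond. The methylene carbon stands between C3 and N5 and has no reacting label.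

Which bonds change on the way to the right-hand side? N5-C3 forms. N5-C7 breaks. C3-C9 drops to a single bond. C7-C9 rises to a double bond. C7-N1 is drawn double on both sides. What does the saddle point look like in terms of these atoms? There N5, C3, C9 and C7 form a ring of four, and the bond to N1 lies outside it.

What is new in the product? The five-membered ring is gone, and you now find a three-membered ring of N5, C3 and the methylene carbon. C3 bears the hydroxyl group and the open chain through C9. In that chain, C7 has two double bonds, one to C9 and one to N1.

On geometries from B3LYP-D3(BJ)/def2-SVP throughout: electronic energies in the gas phase, with barriers from the minimum at the reactant end of the path. At M06-2X/def2-TZVP this step's barrier is 88.8 kcal/mol, at ωB97M-V/def2-TZVP 87.6 kcal/mol: a move by -1.2 kcal/mol. That move has a median of -1.5 kcal/mol in its class (181 steps computed alike) and runs from -2.2 kcal/mol to -0.9 kcal/mol in eight of ten: this step lies inside that span. For a next step of this class computed alike: add the class's median to the barrier at M06-2X/def2-TZVP and allow for 0.7 kcal/mol: in eight of ten or more of these steps the sum lay that near the barrier at ωB97M-V/def2-TZVP. This step's own sum, 87.3 kcal/mol, misses its barrier at ωB97M-V/def2-TZVP by 0.3 kcal/mol: within the allowance; without the median added the miss is 1.2 kcal/mol; this step is one of the 181 steps counted.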